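`CN1C[N:1](C)[CH:6]([OH:8])C1`

Three bonds carry the step: N1-H6 forms, C6-H6 breaks and C6-N1 breaks. In the reactant `CN1C[N:1](C)[CH:6]([OH:8])C1` the atoms N1 and C6 are direct neighbours in a five-membered ring that holds two methylated nitrogen atoms. C6 bears the hydroxyl oxygen O8 and the hydrogen H6, and its remaining bond goes to a ring methylene group. H6 therefore moves from C6 to the adjacent N1 while the link between these two atoms is cut, and the ring opens. The product `[H]/[O+:8]=[C-:6]\CN(C)C[NH:1]C` is an open chain. N1 now sits at one end as a secondary amine nitrogen that carries the former H6 and its methyl group. C6 sits near the other end with only two partners left, the methylene carbon and O8. The drawing gives C6 a formal negative charge and O8 a formal positive charge, and it shows C6-O8 as a double bond where the reactant has a single one, so C6-O8 gains double-bond character. At the saddle point the reacting atoms N1, C6 and H6 form a ring of three atoms.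

How high is the barrier for such a shift of hydrogen between neighbours, and how much does the number move when the level of theory is changed? An answer needs a convention: the level is B3LYP-D3(BJ)/def2-SVP in the gas phase and the energies are given in electronic energy, unless something else is named; a barrier is counted from the minimum at the reactant end of the path. On the geometry's own level the calculation gives a barrier of 75.3 kcal/mol in electronic energy above the minimum at the reactant end of the path at B3LYP-D3(BJ)/def2-SVP in the gas phase. The open chain lies at a 62.0 kcal/mol reaction energy in electronic energy between the minima at the two ends of the path at B3LYP-D3(BJ)/def2-SVP in the gas phase.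

What does the level closest in name give when the optimised structures are kept as they are? For the barrier the calculation gives a barrier of 76.5 kcal/mol in electronic energy above the minimum at the reactant end of the path at B3LYP/def2-SVP//B3LYP-D3(BJ)/def2-SVP in the gas phase. Against the reference, in electronic energy in the gas phase, the change from B3LYP-D3(BJ)/def2-SVP to B3LYP/def2-SVP//B3LYP-D3(BJ)/def2-SVP raises the barrier, counted from the minimum at the reactant end of the path, by 1.2 kcal/mol. For the reaction energy the calculation gives a 62.0 kcal/mol reaction energy in electronic energy between the minima at the two ends of the path at B3LYP/def2-SVP//B3LYP-D3(BJ)/def2-SVP in the gas phase.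

What do the two levels with the other basis set say? For one of them the calculation gives a barrier of 82.2 kcal/mol in electronic energy above the minimum at the reactant end of the path at M06-2X/def2-TZVP//B3LYP-D3(BJ)/def2-SVP in the gas phase. Here, in electronic energy in the gas phase, the change from B3LYP-D3(BJ)/def2-SVP to M06-2X/def2-TZVP//B3LYP-D3(BJ)/def2-SVP raises the barrier, counted from the minimum at the reactant end of the path, by 6.9 kcal/mol. The accompanying result for the two ends is a 63.8 kcal/mol reaction energy in electronic energy between the minima at the two ends of the path at M06-2X/def2-TZVP//B3LYP-D3(BJ)/def2-SVP in the gas phase. For the remaining level the calculation gives a barrier of 81.3 kcal/mol in electronic energy above the minimum at the reactant end of the path at ωB97M-V/def2-TZVP//B3LYP-D3(BJ)/def2-SVP in the gas phase, and for the open chain it gives a 63.1 kcal/mol reaction energy in electronic energy between the minima at the two ends of the path at ωB97M-V/def2-TZVP//B3LYP-D3(BJ)/def2-SVP in the gas phase. As for the displacement against the geometry's own level, in electronic energy in the gas phase, the change from B3LYP-D3(BJ)/def2-SVP to ωB97M-V/def2-TZVP//B3LYP-D3(BJ)/def2-SVP raises the barrier, counted from the minimum at the reactant end of the path, by 6.0 kcal/mol.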